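`COc1ccc([C:7]([O:2][CH2:6][CH:3]=[CH2:9])=[S:5])cc1>>COc1ccc([C:7](=[O:2])[S:5][CH2:9][CH:3]=[CH2:6])cc1`

`CC(C)(C)[C:7]([O:2][CH2:6][CH:3]=[CH2:9])=[S:5]>>CC(C)(C)[C:7](=[O:2])[S:5][CH2:9][CH:3]=[CH2:6]`

Taken from left to right as drawn, the one reaction is a [3,3] rearrangement of an O-allylic thiono compound to the S-allylic thiolo compound, drawn as one step and so is the other.

A single group separates the two structures: the substituent on C7 is a 4-methoxyphenyl group in the 4-methoxyphenyl member and a tert-butyl group in the tert-butyl member. On the left-hand side of each reaction stands the thiono compound, whose three-carbon allyl chain is attached through C6 to O2 and ends in the double bond between C3 and C9. On the right-hand side stands the thiolo compound, whose allyl chain is attached through C9 to S5 and ends in the double bond between C3 and C6. Both members change the same bonds. S5-C9 forms and O2-C6 breaks. C7-O2 rises to a double bond, and C6-C3 rises to a double bond. S5-C7 drops to a single bond, and C3-C9 drops to a single bond. On both sides, the changed group sits directly on C7, an atom whose bonds to O2 and S5 change. In the 4-methoxyphenyl member, a ring carbon is bonded to C7, and the methoxy group stands on the ring position opposite that carbon. In the tert-butyl member, C7 is bonded to a quaternary carbon bearing three methyl groups.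

What is compared throughout is the electronic reaction energy in the gas phase; the structures of reactants and products were optimised once, at B3LYP-D3(BJ)/def2-SVP, and both levels use them; lower means more negative or less positive, and a lower member is named only where the two differ by more than 1.0 kcal/mol; for both members the reaction energy is taken between the reactant and the product, each at its lowest located minimum, right-hand side less left-hand side.

Taken at B3LYP/def2-SVP, the reaction energy is -9.6 kcal/mol in the 4-methoxyphenyl member's case and -11.6 kcal/mol in the tert-butyl member's, so that the tert-butyl member lies 2.0 kcal/mol lower.

The reaction energies at B3LYP-D3(BJ)/def2-SVP are -10.8 kcal/mol (the 4-methoxyphenyl member) and -12.3 kcal/mol (the tert-butyl member): the tert-butyl member is lower in reaction energy by 1.5 kcal/mol.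

Subtracting the 4-methoxyphenyl member's reaction energy from the tert-butyl member's gives the energy of a formal exchange: the tert-butyl member's reaction forwards, the 4-methoxyphenyl member's backwards.

From B3LYP/def2-SVP to B3LYP-D3(BJ)/def2-SVP, -1.2 kcal/mol is the shift of the 4-methoxyphenyl member's reaction energy and -0.7 kcal/mol that of the tert-butyl member's; with its sign, the difference is -2.0 kcal/mol before and -1.5 kcal/mol after the change, 0.5 kcal/mol apart.

The count for this class covers 143 pairs built from 121 reactions: a reaction energy shifts by 1.0 kcal/mol in the median, a difference by 1.1 kcal/mol (sizes only); eight in ten differences change by 2.0 kcal/mol at most; ranking is possible at B3LYP/def2-SVP for 73 pairs: at B3LYP-D3(BJ)/def2-SVP the ranking comes out the same in 40, opposite in 3, too close to call in 30; this pair is part of that count.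

In the case of one more pair from this class, no correction is applied: the difference at B3LYP/def2-SVP is taken over at B3LYP-D3(BJ)/def2-SVP, and eight times out of ten that misses by 2.0 kcal/mol or less; in 40 of the 73 ranked pairs the lower member stays the same; in this class one reaction energy alone shifts no more than a difference changes: 1.0 kcal/mol against 1.1 kcal/mol in the median; whether either level is right in itself, these counts do not say.

In this pair the difference changes by 0.5 kcal/mol, within the rule's 2.0 kcal/mol; the tert-butyl member stays the lower member, at B3LYP/def2-SVP and at B3LYP-D3(BJ)/def2-SVP.

How often such an estimate holds was counted on some computed cases of the class; for further cases it may hold less often.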